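The forecaster thought first of an acetyl group walking from one carbon to its neighbour while a small ring closes. The starting molecule is `C[C:9](=O)[CH:2](C)[CH:1]=[C:7]=O`. In it C2 carries a methyl group and the acetyl carbon C9, and C2 is joined to C1, the outer carbon of the cumulated unit whose middle carbon is C7. The product is `C[C:9](=O)[CH:1]1[C:7](=O)[CH:2]1C`, a ring of three carbons in which C7 keeps its oxygen.

What has to happen can be read off the two drawings. C2-C9 breaks. C9-C1 forms, which puts the acetyl group on the neighbouring carbon. C2-C7 forms, which closes the ring.

Where on the way would the transition state lie? The forecaster reasoned that the product should lie above the starting molecule in energy, since a three-membered ring with a carbonyl group would be bought at the price of the cumulated unit. From that it inferred that the transition state would be late. It pictured the acetyl group as having all but finished its move there.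

What would that mean for the two bonds to C9? The forecaster expected C2-C9 to be stretched beyond an ordinary single bond. It expected C9-C1 to be the shorter of the two, because a new bond in such a geometry should be further built than the old one is undone.

How high would the barrier be? The forecaster argued that cleaving a carbon-carbon bond, building the small ring and giving up the cumulated unit in the same step should cost a great deal. It thought that the bridging acetyl group and the energy-rich starting point would soften the cost somewhat.

Now the geometry of the optimised saddle point, where the reacting atoms C1, C2, C7 and C9 form a ring of four. It is marked by a single imaginary frequency of 553i cm-1. The migrating carbon is held to its new partner with a C9-C1 distance of 1.73 Å at the transition state, against a C9-C1 distance of 1.50 Å at the product end of the path. On this forming bond: the blind forecast of 1.90 Å for C9-C1 at the transition state was 0.17 Å too long.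

The old bond of the acetyl group comes next. It starts with a C2-C9 distance of 1.54 Å at the reactant end of the path, and the saddle point has a C2-C9 distance of 1.69 Å at the transition state. The forecast of 2.05 Å for C2-C9 was 0.36 Å too long.

The ring-closing contact completes the geometry, with a C2-C7 distance of 1.60 Å and a C2-C7 distance of 1.46 Å at the product end of the path.

How far have the bonds come by then? A word on the measure: by bond order is meant the Wiberg bond order in the IAO basis, by charge the IAO charge, at B3LYP-D3(BJ)/def2-SVP. By that measure C2-C7 has made 73% of its change in bond order at the transition state, and C9-C1 has made 60% of its change in bond order. For the breaking bond, C2-C9 has made 31% of its change in bond order. In the calculation on average the three forming and breaking bonds stand at 55% of their change in bond order. As to the place of the saddle point on the way, the blind forecast that the transition state would be late does not hold: this is a central transition state.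

Does the motion across the saddle point involve all three bonds? In the imaginary mode C2-C7 makes up 30% of the stretching of the three forming and breaking bonds in the imaginary mode, C9-C1 makes up 35% of the stretching of the three forming and breaking bonds in the imaginary mode, and C2-C9 makes up 35% of the stretching of the three forming and breaking bonds in the imaginary mode. Along the whole way the path runs in one stage.

The energies remain, and they need their convention: unless something else is named, an energy here is an electronic energy at ωB97M-V/def2-TZVP on geometries from B3LYP-D3(BJ)/def2-SVP in the gas phase, and a barrier is counted from the minimum at the reactant end of the path. The two ends are separated by a 19.0 kcal/mol reaction energy in electronic energy between the minima at the two ends of the path at ωB97M-V/def2-TZVP//B3LYP-D3(BJ)/def2-SVP in the gas phase.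

How high is the climb? The computed answer is a 76.3 kcal/mol barrier in electronic energy above the minimum at the reactant end of the path at ωB97M-V/def2-TZVP//B3LYP-D3(BJ)/def2-SVP in the gas phase. Set against that value, the blind forecast of 38.0 kcal/mol for the barrier in electronic energy above the minimum at the reactant end of the path at ωB97M-V/def2-TZVP//B3LYP-D3(BJ)/def2-SVP in the gas phase was 38.3 kcal/mol too low.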